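Before any number, what does the drawing itself show? In the diazo compound `C[C:5](c1ccccc1)=[N+:1]=[N-:4]`, C5 carries a methyl group and a phenyl ring and is bonded to N1, and N1 is bonded to the end nitrogen N4, which carries no group at all. In the alkyne `FC[C:2]#[CH:9]`, the inner carbon C2 carries the fluoromethyl group and the outer carbon C9 carries only hydrogen.

The two ends of one molecule can meet the two ends of the other in two ways, and each way closes a five-membered ring. On the path named substituted carbon at carbon, C5-C2 forms and N4-C9 forms, giving `C[C@:5]1(c2ccccc2)[N:1]=[N:4][CH:9]=[C:2]1CF`. On the path named substituted carbon at nitrogen, C5-C9 forms and N4-C2 forms, giving `C[C@:5]1(c2ccccc2)[CH:9]=[C:2](CF)[N:4]=[N:1]1`. In either product the triple bond C2-C9 has become a double bond, and C5-N1 drops to a single bond. Both paths start from the same two molecules. The drawing fixes which bonds are at stake, but it holds no energy. What, then, can be argued from the structures alone?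

The forecaster reasoned that the filled orbital of the diazo compound would have its largest lobe on C5. The forecaster reasoned that the fluoromethyl group would polarise the empty orbital of the alkyne toward C9, and that the best orbital match would pair C5 with C9. It thought that joining C5 to C2 would bring three substituents together at one forming bond. It thought that the bare N4 could approach C2 without penalty. The forecaster expected that the path named substituted carbon at nitrogen would have the lower barrier. The forecaster judged that the two effects would combine into a clear gap.

What follows is electronic energy at ωB97M-V/def2-TZVP on geometries from B3LYP-D3(BJ)/def2-SVP in the gas phase, with each barrier counted from the separated molecules, wherever nothing else is named. As to the ordering of the two barriers, the blind forecast that the substituted carbon at nitrogen path would have the lower barrier holds: the barrier in electronic energy above the separated molecules at ωB97M-V/def2-TZVP//B3LYP-D3(BJ)/def2-SVP in the gas phase on the substituted carbon at nitrogen path, 11.7 kcal/mol, is lower than that on the substituted carbon at carbon path, 13.2 kcal/mol. The size of the difference remains: the blind forecast of 2.5 kcal/mol for the gap by which the substituted carbon at nitrogen path would lie below the other, both barriers taken in electronic energy above the separated molecules at ωB97M-V/def2-TZVP//B3LYP-D3(BJ)/def2-SVP in the gas phase, came out 1.0 kcal/mol too large, which counts as a hit.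

In the calculation, the substituted carbon at nitrogen path is favoured over the substituted carbon at carbon path, of the paths computed: the barrier in electronic energy above the separated molecules at ωB97M-V/def2-TZVP//B3LYP-D3(BJ)/def2-SVP in the gas phase of the substituted carbon at nitrogen path lies 1.5 kcal/mol below that of the substituted carbon at carbon path.

A sceptic asks next where such a difference could sit. Does it already stand in the products? The reaction energy in electronic energy between the separate, relaxed molecules of the two sides at ωB97M-V/def2-TZVP//B3LYP-D3(BJ)/def2-SVP in the gas phase on the substituted carbon at carbon path, -55.4 kcal/mol, and that on the substituted carbon at nitrogen path, -55.4 kcal/mol, are about the same.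

What has to be known next is what the two saddle points look like. The bond orders are of Wiberg's kind, in the IAO basis, at B3LYP-D3(BJ)/def2-SVP. Two measures help here: the distance between the atoms that are joining, and the share of each bond's change in bond order that has been covered.

The optimised saddle point for the pairing of C5 with C2 has C5-C2 at 2.32 Å and N4-C9 at 2.19 Å at the transition state of the substituted carbon at carbon path. C5-C2 stands at 27% of its change in bond order, and N4-C9 stands at 28% of its change in bond order. Do the two new bonds differ here? At the transition state of the substituted carbon at carbon path, N4-C9 and C5-C2 are about equally far along.

The saddle point for the pairing of C5 with C9 has C5-C9 at 2.20 Å and N4-C2 at 2.33 Å at the transition state of the substituted carbon at nitrogen path. C5-C9 stands at 31% of its change in bond order, and N4-C2 stands at 22% of its change in bond order.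

Where do these two structures stand between reactants and products? The transition state is early in both paths.

One check remains, on the method behind the energies: what happens to the two barriers when they are taken from the method that supplied the geometries? The barrier in electronic energy above the separated molecules at B3LYP-D3(BJ)/def2-SVP in the gas phase on the substituted carbon at nitrogen path, 8.9 kcal/mol, is lower than that on the substituted carbon at carbon path, 10.0 kcal/mol.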